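In `Cl[C:9]#[N+:2][O-:4].CC(C)(C)[C:1](c1ncco1)=[S:7]>>CC(C)(C)[C@:1]1(c2ncco2)[O:4][N:2]=[C:9](Cl)[S:7]1`, do C9-S7 and O4-C1 have to be made, and what has to give way for them?

The step drawn here, read from left to right, is a 1,3-dipolar cycloaddition of a nitrile oxide to a thiocarbonyl group.

Yes, C9-S7 and O4-C1 are the two new bonds, and the drawing shows no pair of bonded atoms parting company. What gives way is bond multiplicity. C9-N2 is a triple bond on the left and drops to a double bond on the right. S7-C1 is a double bond on the left and drops to a single bond on the right.

Take the left side one molecule at a time. One partner, `[O-:4][N+:2]#[C:9]Cl`, is the nitrile oxide: a chain of C9, N2 and O4, with chlorine on C9, a formal positive charge on N2 and a formal negative charge on O4. The other partner, `CC(C)(C)[C:1](=[S:7])c1ncco1`, is a thioketone with S7 as its sulfur. Its carbon, C1, carries a tert-butyl group and an oxazole ring, bound through the ring carbon that lies between the ring's nitrogen and oxygen.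

The right side, `CC(C)(C)[C@:1]1(c2ncco2)[O:4][N:2]=[C:9](Cl)[S:7]1`, is one neutral molecule with a five-membered ring made of C1, O4, N2, C9 and S7. The formal charges on N2 and O4 are gone. C1 is a stereocentre in this molecule, and the drawing gives it one configuration.

Throughout this class two molecules become one; a single level serves throughout, B3LYP-D3(BJ)/def2-SVP in the gas phase, for geometries and harmonic frequencies too; both reaction energies are differences between the separate, relaxed molecules of the two sides, product side less reactant side; 298.15 K, every species an ideal gas at 1 atm. A correction of +17.0 kcal/mol leads from this step's reaction energy of -45.6 kcal/mol in electronic energy to -28.6 kcal/mol in free energy. By itself the entropy term is +15.8 kcal/mol: of two molecules' translation and rotation only one molecule's is left in the product; the rest of the correction, +1.2 kcal/mol, is zero-point energy and thermal enthalpy. Taking every class together, over 22,021 computed steps in which two molecules become one, none larger than 28 non-hydrogen atoms, around a median of +18.1 kcal/mol, four in five of the corrections lie from +16.1 kcal/mol to +19.7 kcal/mol; a step of an unknown class can go by this: add 18.1 kcal/mol to its electronic reaction energy, give or take 2.0 kcal/mol. That count is mostly of cycloadditions, though, and a whole class of any kind can lie outside its margin, often at about 15 kcal/mol. The 71 steps counted for this class have their median correction at +16.5 kcal/mol, and four in five of the corrections lie between +15.3 kcal/mol and +18.0 kcal/mol; this step's own correction lies inside that range. Knowing the class sharpens the estimate: add 16.5 kcal/mol to the electronic reaction energy of a further step to reach the one in free energy, margin 1.5 kcal/mol, as far as that range reaches from the median; both margins are on the correction between the two kinds of energy, neither on the level's own error. On this step, by the count of molecules alone, -45.6 kcal/mol plus 18.1 kcal/mol gives -27.5 kcal/mol, 1.1 kcal/mol from the computed -28.6 kcal/mol: inside the count's margin of 2.0 kcal/mol. The class's rule, worked likewise: -45.6 kcal/mol plus 16.5 kcal/mol gives -29.1 kcal/mol, 0.5 kcal/mol from the computed -28.6 kcal/mol, inside the class's margin of 1.5 kcal/mol; of the two the class's rule lands nearer. On the same geometries the more reliable ωB97M-V/def2-TZVP gives this step an electronic reaction energy of -54.8 kcal/mol.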